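A methyl group, a methyl ester group and a trifluoromethyl group sit on the reacting carbons of the step `C[C:2]#[N+:5][O-:4].COC(=O)[C:9]#[C:6]C(F)(F)F>>COC(=O)[c:9]1[c:2](C)[n:5][o:4][c:6]1C(F)(F)F`. The step drawn here, read from left to right, is a 1,3-dipolar cycloaddition of a nitrile oxide to an alkyne. On the left stand two molecules. The nitrile oxide `C[C:2]#[N+:5][O-:4]` is acetonitrile oxide: its methyl group sits on C2, C2 is triple-bonded to N5, and N5 carries a formal positive charge and is singly bonded to O4, which carries a formal negative charge. The alkyne `COC(=O)[C:9]#[C:6]C(F)(F)F` has its carbon-carbon triple bond between C9 and C6: C9 bears the methyl ester group through its carbonyl carbon, and C6 bears the trifluoromethyl group. On the right stands one neutral molecule, the isoxazole `COC(=O)[c:9]1[c:2](C)[n:5][o:4][c:6]1C(F)(F)F`, with a ring of five atoms running C2, N5, O4, C6, C9. Two bonds form: C2-C9 joins the methyl-bearing carbon of the nitrile oxide to the ester-bearing alkyne carbon, and O4-C6 joins the oxygen to the carbon with the trifluoromethyl group. No drawn bond is lost outright. C2-N5 and C9-C6, both triple on the left, are double bonds in the Kekulé drawing of the ring. The formal charges on N5 and O4 are gone in the product. By reaction energy is meant the difference between the separate, relaxed molecules of the two sides; both levels are run on one set of geometries, from B3LYP-D3(BJ)/def2-SVP; electronic energies in the gas phase are used throughout. This step's reaction energy is -87.4 kcal/mol at B3LYP-D3(BJ)/def2-SVP and -90.6 kcal/mol at ωB97M-V/def2-TZVP: the reaction energy shifts by -3.2 kcal/mol. In this class, with 231 steps counted, the shift has a median of -3.5 kcal/mol, eight of ten from -4.5 kcal/mol to -2.6 kcal/mol; among those counted, this step lies inside that span. On a further step of the class, take 3.5 kcal/mol off its reaction energy at B3LYP-D3(BJ)/def2-SVP to estimate the one at ωB97M-V/def2-TZVP, usually to within 1.0 kcal/mol, that span's farthest reach from its median; the margin tells how well the one level can stand in for the other in this class, not how accurate either is. On this step: -87.4 kcal/mol less 3.5 kcal/mol gives -90.9 kcal/mol, against -90.6 kcal/mol at ωB97M-V/def2-TZVP, a gap of 0.3 kcal/mol, inside the margin.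

How often such an estimate holds was counted on some computed cases of the class; for further cases it may hold less often.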